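`CCC(=O)[C@H:7]([CH:8]=[CH2:4])[N+:9](C)(C)[O-:2]>>CCC(=O)/[CH:7]=[CH:8]/[CH2:4][O:2][N:9](C)C`

`CC[C@H:7]([CH:8]=[CH2:4])[N+:9](C)(C)[O-:2]>>CC/[CH:7]=[CH:8]/[CH2:4][O:2][N:9](C)C`

Read from left to right, both reactions drawn here are of one class: each is a [2,3]-Meisenheimer rearrangement of an allylic amine oxide.

Same core in both: positively charged N9 carries two methyl groups, the negatively charged oxygen O2 and the carbon C7. C7 also has one hydrogen and the vinyl group, made up of C8 and the methylene end C4. The bond changes are shared as well, so I only need to write them once for the propanoyl member and the ethyl member. C4-O2 forms, tying the oxygen to the methylene end. C7-N9 breaks, cutting the nitrogen from its original carbon. C4-C8 drops to a single bond, and C8-C7 rises to a double bond. N9 and O2 stay bonded to each other, and both formal charges are gone in the products.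

The one change is the group on C7: the propanoyl member has a propanoyl group there, attached through its carbonyl carbon, and the ethyl member has an ethyl group. That puts the varied group directly on an atom that loses a bond. Each product is an open chain: the group on C7, the new double bond to C8, then C4 as a methylene bonded to O2, and O2 bonded to the dimethylamino nitrogen N9.

At 1.0 kcal/mol or less a gap counts as too close to call; both levels use one set of geometries, optimised at B3LYP-D3(BJ)/def2-SVP; both members' barriers are counted from the reactant at its lowest located minimum; every barrier below is an electronic energy in the gas phase.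

The barriers at B3LYP-D3(BJ)/def2-SVP are 8.8 kcal/mol for the propanoyl member and 10.6 kcal/mol for the ethyl member; the propanoyl member's is the lower by 1.8 kcal/mol.

At B3LYP-D3(BJ)/def2-TZVP one finds a barrier of 9.0 kcal/mol for the propanoyl member and of 13.1 kcal/mol for the ethyl member; between the two lies a gap of 4.1 kcal/mol, the propanoyl member being the lower.

The propanoyl member's barrier moves by +0.2 kcal/mol from B3LYP-D3(BJ)/def2-SVP to B3LYP-D3(BJ)/def2-TZVP, the ethyl member's by +2.5 kcal/mol; the gap between the two, counted as the ethyl member's barrier less the propanoyl member's, changes from +1.8 kcal/mol to +4.1 kcal/mol, by 2.3 kcal/mol.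

With 196 pairs of 103 reactions of this class counted, the same change of level moves a barrier by 2.4 kcal/mol in the median and a pair's gap by 0.5 kcal/mol, sizes without sign; eight of ten gaps move by 1.2 kcal/mol or less; where the gap is called at B3LYP-D3(BJ)/def2-SVP, in 110 pairs, the order holds at B3LYP-D3(BJ)/def2-TZVP in 96, turns in none and is too close to call in 14; the class's count takes in this pair too.

For a further pair of this class, the gap at B3LYP-D3(BJ)/def2-TZVP is estimated as the gap at B3LYP-D3(BJ)/def2-SVP, plus or minus 1.2 kcal/mol in eight cases of ten; a single barrier is another matter: its median move, 2.4 kcal/mol, is at least twice the gap's, 0.5 kcal/mol; how true either level is lies outside these numbers.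

For this pair the gap's move is 2.3 kcal/mol: beyond the 1.2 kcal/mol that covers eight cases of ten; the pair's order holds: the propanoyl member has the lower barrier at B3LYP-D3(BJ)/def2-SVP and at B3LYP-D3(BJ)/def2-TZVP.

How often such an estimate holds was counted on some computed cases of the class; for further cases it may hold less often.

Outside that comparison, on the same geometries, the more reliable ωB97M-V/def2-TZVP gives barriers of 18.3 kcal/mol for the propanoyl member and 21.1 kcal/mol for the ethyl member.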